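`C/[N:6]=[C:4](\c1ccco1)[O:9][c:3]1ccccc1`

Note to self: one saddle point, several numbers that all get called the barrier.

Start with the drawing. C4 carries a furan ring, a double bond to N6 and a single bond to O9. N6 carries a methyl group. O9 carries a phenyl ring, attached through C3. N6 and O9 both sit on C4, so the phenyl ring has a short hop between two atoms on the same carbon. The reaction as drawn: `C/[N:6]=[C:4](\c1ccco1)[O:9][c:3]1ccccc1>>C[N:6]([C:4](c1ccco1)=[O:9])[c:3]1ccccc1`.

As drawn, from left to right, this step is a Chapman rearrangement.

Reading across the arrow, the phenyl ring leaves O9 and ends up on N6. C3-N6 forms and C3-O9 breaks. O9-C4 rises to a double bond and C4-N6 drops to a single bond. N6 keeps its methyl group and C4 keeps its furan ring, and the right-hand side shows N6 with three single bonds, to the methyl group, the phenyl ring and C4.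

Two things are open. How high is the saddle point that carries the phenyl ring across? And how far does that height move when the same structures get a different level of theory?

Convention for these notes: the level is ωB97M-V/def2-TZVP//B3LYP-D3(BJ)/def2-SVP in the gas phase and the energies are given in electronic energy, unless something else is named; a barrier is counted from the reactant at its lowest located minimum. The hop across costs a 40.5 kcal/mol barrier in electronic energy above the reactant at its lowest located minimum at ωB97M-V/def2-TZVP//B3LYP-D3(BJ)/def2-SVP in the gas phase.

Now the levels side by side: the barrier in electronic energy above the reactant at its lowest located minimum in the gas phase, always with the saddle point and the minima on both sides as optimised at B3LYP-D3(BJ)/def2-SVP, comes to 40.2 kcal/mol at B3LYP-D3(BJ)/def2-SVP, 38.7 kcal/mol at PBE0-D3(BJ)/def2-SVP, 40.3 kcal/mol at ωB97X-D/6-311+G(d,p) and 40.5 kcal/mol at ωB97M-V/def2-TZVP. Next, each one against the geometry's own level. For the first comparison, in electronic energy in the gas phase, the change from B3LYP-D3(BJ)/def2-SVP to PBE0-D3(BJ)/def2-SVP//B3LYP-D3(BJ)/def2-SVP lowers the barrier, counted from the reactant at its lowest located minimum, by 1.4 kcal/mol. For the second, in electronic energy in the gas phase, the change from B3LYP-D3(BJ)/def2-SVP to ωB97X-D/6-311+G(d,p)//B3LYP-D3(BJ)/def2-SVP moves the barrier, counted from the reactant at its lowest located minimum, by 0.1 kcal/mol, which counts as about the same.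

Last, where the step leads, which is the product with the phenyl ring on N6. The step has a reaction energy of -17.9 kcal/mol in electronic energy between the minima at the two ends of the path at B3LYP-D3(BJ)/def2-SVP in the gas phase. The step shows a reaction energy of -16.5 kcal/mol in electronic energy between the minima at the two ends of the path at ωB97M-V/def2-TZVP//B3LYP-D3(BJ)/def2-SVP in the gas phase.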